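Question: how does the double hydrogen transfer `[H]/N=C\[N:8]=[N:5]/[H].C[CH:3](N)[NH2:9]>>[H]/[N:9]=[C:3](/C)N.[H]/N=C\[NH:8][NH2:5]` run along its path, where does the transition state lie, and how high is the barrier?

Start from the structures as drawn. The hydrogen-giving molecule `C[CH:3](N)[NH2:9]` has a central carbon C3 that bears a methyl group, an unlabelled amino group, the hydrogen H3 and the amino nitrogen N9, which in turn carries H9. The hydrogen-taking molecule `[H]/N=C\[N:8]=[N:5]/[H]` has a nitrogen-nitrogen double bond between N8 and N5. N8 is joined to the carbon of an imine group, and N5 carries one hydrogen. Two bonds form, H3-N8 and H9-N5. Two bonds break, C3-H3 and N9-H9. C3-N9 rises to a double bond, and N8-N5 drops to a single bond. The products are `[H]/[N:9]=[C:3](/C)N` and `[H]/N=C\[NH:8][NH2:5]`. The reacting atoms C3, H3, N8, N5, H9 and N9 form a ring of six atoms at the transition state.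

What would one expect from the structures alone? The forecaster reasoned that H9, sitting on nitrogen, is polarised and acidic and should therefore move at small cost and go first. The forecaster thought that H3 is bound to carbon by a stronger and less polar bond (a mistake as to strength, since this C-H bond is weaker than the amine N-H bond), so that its transfer to N8 would come second and would make up the main part of the barrier. The forecaster pictured a single saddle point at which the transfer of H9 would be all but finished while C3-H3 would be only partly broken, so that the path would show two stages. The forecaster judged that the heavy atoms and the stretch of C3-H3 would both be about midway at the saddle, and it reasoned that the transition state should then be central. For the height, the forecaster argued that a cyclic double transfer with a carbon-hydrogen bond to break should be costly, and it thought that the push from the second amino group on C3 would keep the cost from going beyond that.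

Now the path itself. Two conventions apply: unless something else is named, an energy here is an electronic energy at B3LYP-D3(BJ)/def2-SVP in the gas phase, and a barrier is counted from the complex of the two partners; and by bond order is meant the Wiberg bond order in the IAO basis, by charge the IAO charge. Look at the four bonds to hydrogen near the reactant end: at 25% of the stretch of the path in which the bonds change the electronic energy at B3LYP-D3(BJ)/def2-SVP in the gas phase is 8.7 kcal/mol above the complex of the two partners, with H3-N8 at 1.66 Å (bond order 0.13), H9-N5 at 2.04 Å (0.04), C3-H3 at 1.13 Å (0.79), N9-H9 at 1.02 Å (0.88). Next, look at the same four bonds at the top of the profile, with an eye on H3 between C3 and N8 and on H9 between N9 and N5. There, at 58% of that stretch the energy is 16.5 kcal/mol, with H3-N8 at 1.24 Å (bond order 0.50), H9-N5 at 1.77 Å (0.14), C3-H3 at 1.40 Å (0.39), N9-H9 at 1.06 Å (0.78). This point is the saddle: the transition state comes at 58% of the stretch of the path in which the bonds change.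

Do the bonds change one after the other? For the hydrogen leaving carbon, C3-H3 is half changed at 55% of that stretch, and H3-N8 is half changed at 56% of that stretch. For the hydrogen leaving nitrogen, N9-H9 is half changed at 80% of that stretch, and H9-N5 is half changed at 80% of that stretch. As to the sequence, the blind forecast that H9-N5 would change before H3-N8 along the path does not hold: along the path H9-N5 lags behind H3-N8. The forecast that the path would run in two stages does not hold: the path runs in one stage. On where the saddle sits, the forecast that the transition state would be central does not hold: judged by how far the bond changes have come, the transition state is early.

How high is the climb? The path's own top corresponds to a barrier in electronic energy above the complex of the two partners at B3LYP-D3(BJ)/def2-SVP in the gas phase that comes to 16.5 kcal/mol. Single points on the same geometries yield a barrier in electronic energy above the complex of the two partners at ωB97M-V/def2-TZVP//B3LYP-D3(BJ)/def2-SVP in the gas phase that comes to 29.5 kcal/mol. Regarding the height, the blind forecast of 27.0 kcal/mol for the barrier in electronic energy above the complex of the two partners at B3LYP-D3(BJ)/def2-SVP in the gas phase was 10.5 kcal/mol too high.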